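Start with what the forecaster had in front of it: the two structures, the bonds that change, the level, the medium and the question. You should keep in mind what it lacked: no energy, no length, no charge, nothing computed at all. Here is the step as drawn: `N#CC[N:3]=[N+:4]=[N-:5].CC(C)(C)O[C:8](C)=[CH2:2]>>CC(C)(C)O[C@@:8]1(C)[N:3](CC#N)[N:4]=[N:5][CH2:2]1`.

The step drawn here, read from left to right, is a 1,3-dipolar cycloaddition of an azide to an alkene.

Partner A is `N#CC[N:3]=[N+:4]=[N-:5]`, which bears N3, N4 and N5, and partner B is `[CH2:2]=[C:8](C)OC(C)(C)C`, which bears C2 and C8.

Read the drawing with me. The two new bonds are N3-C8 and N5-C2, and they close a five-membered ring. C8 carries a methyl group and the tert-butoxy group, C2 is a methylene end, and N3 bears the carbon that holds the cyano group.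

What would you make of that from the structures alone? The forecaster reasoned that the tert-butoxy group would push electron density from oxygen onto C2. It argued that charge should flow from partner B into partner A. The cyano group was thought to make partner A a better acceptor. The forecaster concluded that N5-C2 would form ahead of N3-C8. The forecaster expected N3-C8 to stay noticeably longer because C8 bears two groups and because oxygen should stabilise a positive charge there. The forecaster judged that the polarization of both partners should lower the barrier against a plain alkene with a simple azide. It reasoned that the groups on C8 should add something back. The forecaster pictured both partners little distorted, and it inferred a transition state on the early side.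

What does the calculation give? Take the forming bonds one at a time. The optimised structure has N5-C2 at 2.02 Å at the transition state. The forecast of 2.15 Å for N5-C2 proved 0.13 Å too long, which counts as a hit. The other new bond comes next, with N3-C8 at 2.40 Å. The forecast of 2.45 Å for N3-C8 proved 0.05 Å too long, which counts as a hit.

Where do the two bonds end up? The ring closes with N3-C8 at 1.48 Å at the product end of the path and N5-C2 at 1.47 Å.

Now turn from lengths to bond orders: here charges are IAO charges and bond orders are Wiberg bond orders in the IAO basis, at B3LYP-D3(BJ)/def2-SVP. At the saddle point you find a bond order of 0.45 for N5-C2 at the transition state beside a bond order of 0.18 for N3-C8. Inside the two partners the same structure carries a bond order of 1.39 for N3-N4, a bond order of 2.00 for N4-N5 and a bond order of 1.40 for C8-C2.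

How far has each new bond come? N5-C2 stands at 45% of its change in bond order, and N3-C8 stands at 19% of its change in bond order. The two forming bonds have made 32% of their change in bond order on average. The blind forecast that the transition state would be early holds: this is an early transition state.

Which pair of frontier orbitals stands closest? The gap from the HOMO of partner B to the LUMO of partner A at B3LYP-D3(BJ)/def2-SVP, 4.4 eV, is smaller than the gap from the HOMO of partner A to the LUMO of partner B at B3LYP-D3(BJ)/def2-SVP, 8.8 eV.

From here on you need energies, and the level is ωB97M-V/def2-TZVP//B3LYP-D3(BJ)/def2-SVP in the gas phase, the energies are given in electronic energy with zero-point energy and a barrier is counted from the complex of the two partners, unless something else is named. What does it cost to bend each partner into its saddle-point shape? The electronic distortion energy of partner B at B3LYP-D3(BJ)/def2-SVP in the gas phase, 8.2 kcal/mol, is smaller than that of partner A, 25.6 kcal/mol. And the balance with the attraction between them? The 25.6 kcal/mol of electronic energy to distort partner A, the 8.2 kcal/mol of electronic energy to distort partner B and the electronic interaction energy of -25.2 kcal/mol between them add up to the barrier of 8.6 kcal/mol in electronic energy above the separated molecules at B3LYP-D3(BJ)/def2-SVP in the gas phase.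

For the step as a whole, the calculation gives a -23.0 kcal/mol reaction energy in electronic energy with zero-point energy between the minima at the two ends of the path at ωB97M-V/def2-TZVP//B3LYP-D3(BJ)/def2-SVP in the gas phase. And the climb from the complex? The saddle point stands at a 22.0 kcal/mol barrier in electronic energy with zero-point energy above the complex of the two partners at ωB97M-V/def2-TZVP//B3LYP-D3(BJ)/def2-SVP in the gas phase. The blind forecast of 16.5 kcal/mol for the barrier in electronic energy with zero-point energy above the complex of the two partners at ωB97M-V/def2-TZVP//B3LYP-D3(BJ)/def2-SVP in the gas phase proved 5.5 kcal/mol too low.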